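A: Start with the ring of six atoms in which the bonds change at the saddle point. The reaction is `[H]/N=C\[C:8](=[N:3]/[H])[CH:9](/[C:4](C)=N/[H])[NH2:7]>>[H]/N=C\[C:8]([NH2:3])(/[C:4](C)=N/[H])/[CH:9]=[N:7]/[H]`. In the reactant `[H]/N=C\[C:8](=[N:3]/[H])[CH:9]([NH2:7])/[C:4](C)=N/[H]`, C9 carries the amino nitrogen N7 and the imine carbon C4, and its neighbour C8 is doubly bonded to N3.

B: Which bonds are rewritten between the two drawings?

A: H7 changes nitrogen: N7-H7 breaks and N3-H7 forms. The carbon group on C4 changes its seat: C9-C4 breaks and C8-C4 forms. C9-N7 rises to a double bond, and C8-N3 drops to a single bond.

B: So the amine and the imine trade places along the two carbons, and the product `[H]/N=C\[C:8]([NH2:3])(/[CH:9]=[N:7]/[H])/[C:4](C)=N/[H]` has C8 bearing an amino group and three imine carbons. Where do the structures come from?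

A: The saddle point and the minima on both sides of it were optimised at B3LYP-D3(BJ)/def2-SVP in the gas phase. The two other levels are single points on those structures.

B: Then my questions are these. What does each of the other levels do to the height of the saddle point? And how high is it at each of them?

A: A convention before any energy: what follows is electronic energy at B3LYP-D3(BJ)/def2-SVP in the gas phase wherever nothing else is named, with each barrier counted from the minimum at the reactant end of the path.

B: Fine. Shifts before heights, please, one level after the other.

A: For the migration of H7 and C4, in electronic energy in the gas phase, the change from B3LYP-D3(BJ)/def2-SVP to M06-2X/def2-TZVP//B3LYP-D3(BJ)/def2-SVP raises the barrier, counted from the minimum at the reactant end of the path, by 3.7 kcal/mol.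

B: And the third level?

A: There, in electronic energy in the gas phase, the change from B3LYP-D3(BJ)/def2-SVP to ωB97M-V/def2-TZVP//B3LYP-D3(BJ)/def2-SVP raises the barrier, counted from the minimum at the reactant end of the path, by 4.2 kcal/mol.

B: Now the heights themselves, in the same order of levels.

A: The geometry's own level assigns this step a 51.5 kcal/mol barrier in electronic energy above the minimum at the reactant end of the path at B3LYP-D3(BJ)/def2-SVP in the gas phase.

B: Next.

A: The single points then yield a 55.1 kcal/mol barrier in electronic energy above the minimum at the reactant end of the path at M06-2X/def2-TZVP//B3LYP-D3(BJ)/def2-SVP in the gas phase.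

B: And the remaining one?

A: That calculation has a 55.7 kcal/mol barrier in electronic energy above the minimum at the reactant end of the path at ωB97M-V/def2-TZVP//B3LYP-D3(BJ)/def2-SVP in the gas phase.

B: The product keeps the same count of imine and amino groups as the reactant. What separates the two minima in energy?

A: In the order of levels as above, the step comes with a 2.0 kcal/mol reaction energy in electronic energy between the minima at the two ends of the path at B3LYP-D3(BJ)/def2-SVP in the gas phase.

B: Go on.

A: After it stands a 2.3 kcal/mol reaction energy in electronic energy between the minima at the two ends of the path at M06-2X/def2-TZVP//B3LYP-D3(BJ)/def2-SVP in the gas phase.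

B: And to close?

A: The third value is a 1.8 kcal/mol reaction energy in electronic energy between the minima at the two ends of the path at ωB97M-V/def2-TZVP//B3LYP-D3(BJ)/def2-SVP in the gas phase.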